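As drawn, the dipole `[O-:3][N+:1]#[C:2]c1cccc(F)c1` carries its three reacting atoms in a row: C2 is bonded to the aryl ring, whose fluorine sits meta to that attachment, N1 bears the formal positive charge and O3 the negative one. The partner `[CH:5]1=[CH:8]C1` is a three-membered ring in which C8 and C5 share the double bond and are bridged by one methylene group. In the product `Fc1cccc([C:2]2=[N:1][O:3][C@@H:5]3C[C@H:8]23)c1`, C2-C8 forms and O3-C5 forms. A five-membered ring is closed in this way, and it shares an edge with the three-membered ring, which stays intact.

The forecaster reasoned that dipoles of this kind add to simple alkenes without great effort. It thought that the aryl group and its fluorine would change the barrier only slightly. The forecaster argued that the double bond inside the small ring should already be bent toward its shape in the adduct, so that reaching the saddle point should cost less than for an ordinary alkene. For the reaction energy, the forecaster expected the usual gain from trading two pi bonds for two sigma bonds, and it expected a further release from turning the ring's double bond into a single one.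

For the energies a convention is needed: the level is ωB97M-V/def2-TZVP//B3LYP-D3(BJ)/def2-SVP in the gas phase and the energies are given in electronic energy, unless something else is named; a barrier is counted from the separated molecules. For the saddle point, whose reacting atoms form a ring of five, the calculation gives a barrier in electronic energy above the separated molecules at ωB97M-V/def2-TZVP//B3LYP-D3(BJ)/def2-SVP in the gas phase that comes to 9.3 kcal/mol. On the height of this climb, the blind forecast of 7.0 kcal/mol for the barrier in electronic energy above the separated molecules at ωB97M-V/def2-TZVP//B3LYP-D3(BJ)/def2-SVP in the gas phase lies 2.3 kcal/mol under the calculated value. The step as a whole has a -76.2 kcal/mol reaction energy in electronic energy between the separate, relaxed molecules of the two sides at ωB97M-V/def2-TZVP//B3LYP-D3(BJ)/def2-SVP in the gas phase. The blind forecast of -68.0 kcal/mol for the reaction energy in electronic energy between the separate, relaxed molecules of the two sides at ωB97M-V/def2-TZVP//B3LYP-D3(BJ)/def2-SVP in the gas phase lies 8.2 kcal/mol over the calculated value.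

The same saddle point can be quoted with other numbers: with the saddle point and the minima on both sides kept as optimised at B3LYP-D3(BJ)/def2-SVP, the barrier in electronic energy above the separated molecules in the gas phase comes to 5.3 kcal/mol at B3LYP-D3(BJ)/def2-SVP, 10.1 kcal/mol at B3LYP/6-31G(d), 8.6 kcal/mol at M06-2X/6-31G(d), 5.5 kcal/mol at PBE0-D3(BJ)/def2-SVP and 9.3 kcal/mol at ωB97M-V/def2-TZVP. Set against the level of the geometry itself, going from B3LYP-D3(BJ)/def2-SVP to B3LYP/6-31G(d)//B3LYP-D3(BJ)/def2-SVP, in electronic energy in the gas phase, raises the barrier, counted from the separated molecules, by 4.8 kcal/mol. In the same way, going from B3LYP-D3(BJ)/def2-SVP to M06-2X/6-31G(d)//B3LYP-D3(BJ)/def2-SVP, in electronic energy in the gas phase, raises the barrier, counted from the separated molecules, by 3.3 kcal/mol. For the remaining functional, going from B3LYP-D3(BJ)/def2-SVP to PBE0-D3(BJ)/def2-SVP//B3LYP-D3(BJ)/def2-SVP, in electronic energy in the gas phase, moves the barrier, counted from the separated molecules, by 0.2 kcal/mol, which counts as about the same.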